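Bonds to make and break, reading off `C[C:4](=O)[O:5]/[CH:9]=[CH:2]\[CH:7]=[N:8]\c1cccc(Cl)c1>>C[C:4](=O)[N:8](c1cccc(Cl)c1)/[CH:7]=[CH:2]\[CH:9]=[O:5]`: N8-C4 has to form and O5-C4 has to break. As drawn, from left to right, this step is a 1,5-shift of an acyl group from oxygen to nitrogen.

Walk the reactant from the acyl end. C4 is a carbonyl carbon carrying a methyl group and its own doubly bonded oxygen, which is unlabelled and stays put on C4 throughout. Its single bond to O5 makes this an acetate ester. O5 sits on C9, a vinyl carbon with one hydrogen, double-bonded to C2. C2, also with one hydrogen, is singly bonded to C7. C7 has one hydrogen and a double bond to N8, so that end of the molecule is an imine. N8 carries no hydrogen; its other substituent is a phenyl ring with chlorine meta to the nitrogen. The two heteroatoms are therefore the ends of a five-atom chain: O5, C9, C2, C7, N8. Formal charges: none, on either side of the arrow.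

Besides N8-C4 and O5-C4, four bonds in that chain change order as drawn. N8-C7 drops to a single bond. C7-C2 rises to a double bond. C2-C9 drops to a single bond. C9-O5 rises to a double bond.

New in the product: N8 is now an amide nitrogen bearing the acetyl group, the chlorophenyl ring and C7, and O5 is now the carbonyl oxygen of an aldehyde at C9. The chlorophenyl ring and the methyl group come through untouched.

Barriers from the reactant at its lowest located minimum, in electronic energy, in the gas phase, on geometries optimised at B3LYP-D3(BJ)/def2-SVP. This step's barrier is 13.4 kcal/mol at B3LYP-D3(BJ)/def2-SVP and 16.2 kcal/mol at ωB97M-V/def2-TZVP: it moves by +2.8 kcal/mol. Eight of ten of the 96 steps of its class computed alike show a move between +1.2 kcal/mol and +3.1 kcal/mol, with a median of +2.3 kcal/mol: this step lies inside that span. A next step of this class computed alike: its barrier at B3LYP-D3(BJ)/def2-SVP plus the class's median, give or take 1.1 kcal/mol, is what to expect at ωB97M-V/def2-TZVP: it held in eight of ten or more of these steps. On this step itself 13.4 kcal/mol with the median added gives 15.7 kcal/mol, 0.5 kcal/mol from the 16.2 kcal/mol at ωB97M-V/def2-TZVP: within that allowance; taken as it is, the barrier at B3LYP-D3(BJ)/def2-SVP misses that at ωB97M-V/def2-TZVP by 2.8 kcal/mol; this step is itself among the 96 steps counted.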